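`C/[N:2]=[CH:3]/[CH:7]=[C:6](/c1ccc(Br)cc1)[O:8][C:9](C)=O`

The bonds to be made and broken here, N2-C9 and O8-C9, belong to the labelled reaction `C/[N:2]=[CH:3]/[CH:7]=[C:6](/c1ccc(Br)cc1)[O:8][C:9](C)=O>>C[N:2](/[CH:3]=[CH:7]\[C:6](c1ccc(Br)cc1)=[O:8])[C:9](C)=O`.

The step drawn here, read from left to right, is a 1,5-shift of an acyl group from oxygen to nitrogen.

One molecule stands on each side, and both hold the same atoms. The reactant contains an open chain of five atoms, N2, C3, C7, C6 and O8. N2 carries a methyl group and is double-bonded to C3, an imine carbon with one hydrogen. C3 is singly bonded to C7, which also has one hydrogen and is double-bonded to C6. C6 carries the para-bromophenyl group and O8. O8 is the single-bonded oxygen of an enol acetate: it links C6 to C9, the carbonyl carbon of the acetyl group. C9 bears a methyl group and a carbonyl oxygen of its own. The acetyl group thus sits on one end of the chain, and N2, at the other end, bears no hydrogen.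

At C9, the new bond N2-C9 forms and O8-C9 breaks. C9 keeps its methyl group and its carbonyl oxygen on both sides of the arrow. Along the chain, C3-C7 rises to a double bond and N2-C3 drops to a single bond. Likewise, C6-O8 rises to a double bond and C7-C6 drops to a single bond. C3 and C7 carry one hydrogen each on both sides, and the bromine takes part in none of the bonds that change. The aryl ring is the one ring in each drawn structure.

In the product, N2 is an amide nitrogen bearing the acetyl group, the methyl group and C3, and O8 is the ketone oxygen on C6.

In this class one molecule passes through the saddle point; level, geometries and harmonic frequencies: B3LYP-D3(BJ)/def2-SVP; an ideal gas, 298.15 K, 1 atm; barriers count from the reactant at its lowest located minimum.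

The Gibbs free energy of activation is the electronic barrier plus the changes in zero-point energy and thermal enthalpy, plus the entropy term, which is minus the temperature times the change in entropy.

This reaction's barrier: 7.2 kcal/mol in electronic energy, 9.9 kcal/mol in free energy; the correction is +2.7 kcal/mol.

By itself the entropy term is +3.3 kcal/mol: on one molecule's way to the saddle point, translation and nearly all rotation stay as they were.

96 reactions counted for the class: a median correction of +2.0 kcal/mol, four in five between +1.2 kcal/mol and +2.5 kcal/mol; here it lies over that range.

A margin of 0.8 kcal/mol around the electronic barrier plus 2.0 kcal/mol took in at least four in five of these reactions: keep it for a further reaction.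

7.2 kcal/mol plus 2.0 kcal/mol makes 9.2 kcal/mol; computed: 9.9 kcal/mol; the gap, 0.7 kcal/mol, lies inside the margin; the margin is the longer of that range's two sides from the median, so a reaction beyond the end nearer the median can still lie inside it.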